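`FC(F)(F)c1ccc([N:1]=[N+:8]=[N-:9])cc1.CO/[CH:2]=[CH:5]/C>>CO[C@@H:2]1[N:1](c2ccc(C(F)(F)F)cc2)[N:8]=[N:9][C@H:5]1C` Among the three nitrogen atoms of the azide group, is it the central one whose charge changes most toward negative on the way to the transition state?

As drawn, an aryl azide with a trifluoromethyl group opposite the azide meets a methyl propenyl ether, and the product is a five-membered ring of three nitrogen and two carbon atoms. Two bonds form, N1-C2 and N9-C5. In the naming used throughout, partner A is `[N-:9]=[N+:8]=[N:1]c1ccc(C(F)(F)F)cc1`, which bears N1, N8 and N9, and partner B is `C/[CH:5]=[CH:2]/OC`, which bears C2 and C5. As for the starting geometry of both molecules, where the path begins, the two partners lie side by side in one complex.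

Reactant end of the path, transition state, product end: in that order, the labelled atoms' IAO charges, at B3LYP-D3(BJ)/def2-SVP, in e: N1 -0.26, -0.23, -0.09; N8 0.34, 0.15, -0.03; N9 -0.15, -0.17, -0.18; C2 0.06, 0.12, 0.15; C5 -0.24, -0.18, -0.04.

N8 is the central nitrogen of the azide group, drawn with a formal positive charge between N1 and N9, and the largest shift toward negative charge among the labelled atoms on the way to the transition state is N8's: 0.19 e. For the enol ether with its methoxy and methyl groups, the calculation finds that partner B as a whole bears a net charge of +0.24 e at the transition state: it has given up that much negative charge to the other partner.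

Once more in the order reactant end of the path, transition state, product end, the bonds that change have these Wiberg orders (IAO basis, at B3LYP-D3(BJ)/def2-SVP): N1-C2 0.00, 0.22, 0.96; N9-C5 0.00, 0.41, 0.98; N1-N8 1.49, 1.37, 1.12; C2-C5 1.81, 1.43, 0.96; N9-N8 2.33, 2.02, 1.82.

N9 is the terminal nitrogen of the azide group and C5 the alkene carbon that bears the methyl group, whereas N1 bears the aryl ring and C2 the methoxy group; of the bonds that form or break, N9-C5, which forms, has come furthest at the transition state, 42% of its change in bond order, and N1-C2, which forms, least, 23%. The transition state has a single imaginary frequency of 295i cm-1; of the stretching of the two forming bonds in that mode N9-C5 makes up the largest share, 75%. The Wiberg orders of an atom's own changing bonds, summed at the reactant end of the path, then at the transition state, then at the product end: N8 (N1-N8 and N9-N8): 3.82, 3.39, 2.94, with a value at the transition state that is neither its lowest nor its highest by as much as 0.10.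

The ring of five reacting atoms at the transition state, N1, N8, N9, C5 and C2, is reached over an 18.4 kcal/mol barrier in electronic energy above the separated molecules at ωB97M-V/def2-TZVP//B3LYP-D3(BJ)/def2-SVP in the gas phase.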